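Let us start with what is on the board. The methyl member is `C/[CH:6]=[C:4](/C)N[C:9](O)=[O:5]` and the amino member is `C/[C:4](N[C:9](O)=[O:5])=[CH:6]/N`. In both, C4 carries a methyl group and the nitrogen that links it to C9, and C9 carries a hydroxyl group and the carbonyl oxygen O5. C6 is the other alkene carbon, and the one group that changes sits directly on it: methyl in one case, amino in the other. C6 is an atom that gains a bond. Two bonds must be made: C9-C4 forms, and C6-O5 forms. The reacting atoms close a ring of four, and the product is `CC1OC2(O)NC12C` or `C[C@]12N[C@@]1(O)O[C@H]2N`.

What would one expect from the structures alone? The forecaster reasoned that the link between the alkene carbon bearing nitrogen and the carbamate carbon would develop ahead of the other one, and it reasoned that positive character would then rest on the far alkene carbon until the oxygen closes. The forecaster argued that an amino lone pair should steady such a centre much better than a methyl group could. It therefore expected the amino member to have the lower barrier, with a gap of the size thought usual for swapping an alkyl group for a lone-pair group at a cationic centre.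

Now we need energies, and our convention is this: what follows is electronic energy at ωB97M-V/def2-TZVP on geometries from B3LYP-D3(BJ)/def2-SVP in the gas phase wherever nothing else is named, with each barrier counted from the minimum at the reactant end of the path. For the change at C6 the calculation gives that the barrier in electronic energy above the minimum at the reactant end of the path at ωB97M-V/def2-TZVP//B3LYP-D3(BJ)/def2-SVP in the gas phase of the amino member lies 17.6 kcal/mol below that of the methyl member. On the direction: the blind forecast that the amino member would have the lower barrier holds: the barrier in electronic energy above the minimum at the reactant end of the path at ωB97M-V/def2-TZVP//B3LYP-D3(BJ)/def2-SVP in the gas phase for the amino member, 73.3 kcal/mol, is lower than that for the methyl member, 90.9 kcal/mol. On the size of the gap: the blind forecast of 5.0 kcal/mol for the gap by which the amino member would lie below the other, both barriers taken in electronic energy above the minimum at the reactant end of the path at ωB97M-V/def2-TZVP//B3LYP-D3(BJ)/def2-SVP in the gas phase, came out 12.6 kcal/mol too small.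

Next we look at each transition state, and for that we note that by bond order is meant the Wiberg bond order in the IAO basis, by charge the IAO charge, at B3LYP-D3(BJ)/def2-SVP. The changed group stands on C6. We ask about C6-O5, and the calculation gives that the share of its change in bond order that C6-O5 has made at the transition state of the methyl member, 40%, is larger than that at the transition state of the amino member, 27%. For the other new bond, the share of its change in bond order that C9-C4 has made at the transition state of the amino member, 87%, is larger than that at the transition state of the methyl member, 63%. Within the amino member, C9-C4 is further along than C6-O5 at the transition state of the amino member. On position along the path, the transition state is central in both members.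

Then the charges on the reacting atoms. At the substituted carbon the calculation gives that the charge on C6 at the transition state of the methyl member, 0.11 e, is more negative than that at the transition state of the amino member, 0.17 e. At its oxygen partner, the charge on O5 at the transition state of the amino member, -0.66 e, is more negative than that at the transition state of the methyl member, -0.59 e. At the carbamate carbon, the charge on C9 at the transition state of the methyl member, 0.58 e, is more positive than that at the transition state of the amino member, 0.53 e. As for where the step ends, the reaction energy in electronic energy between the minima at the two ends of the path at ωB97M-V/def2-TZVP//B3LYP-D3(BJ)/def2-SVP in the gas phase for the methyl member, 58.4 kcal/mol, is higher than that for the amino member, 56.7 kcal/mol.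

Which charge goes along with the barrier in this pair?

In this pair the lower barrier in electronic energy above the minimum at the reactant end of the path at ωB97M-V/def2-TZVP//B3LYP-D3(BJ)/def2-SVP in the gas phase goes with the more negative charge on O5 at the transition state.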